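Student: How high is the barrier for this step, and how far does the number differ from one level of theory to another?

Tutor: Start with the drawing, `Cl[C:8]1=[CH:3][CH:9]=[CH:1]CC1.N#C[C:7]#[CH:6]>>N#C[C:7]1=[CH:6][C@:8]2(Cl)CC[C@H:1]1[CH:9]=[CH:3]2`. In the six-membered ring of the left-hand molecule, chlorine sits on C8, which is double-bonded to C3. C9 and C1 carry one hydrogen each and share the second double bond, and two methylene groups link C1 back to C8. In the alkyne, C7 bears the cyano group and C6 bears a hydrogen. Reading the right-hand side, C8-C6 forms, so the chlorine-bearing carbon meets the hydrogen-bearing end of the alkyne. C1-C7 forms too, so the cyano-bearing carbon meets C1. C3-C9 rises to a double bond, while C8-C3 and C9-C1 each drop to a single bond. C6-C7, triple on the left, is drawn double on the right.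

The step drawn here, read from left to right, is a Diels-Alder reaction with an alkyne as the dienophile.

At the saddle point the reacting atoms form a ring of six atoms. That saddle point and the minima on both sides were optimised at B3LYP-D3(BJ)/def2-SVP, and each other level here is a single point on those structures. How high is the barrier at that level? What does each other level give for the same structures? And what reaction energy goes with each?

The setting, unless another is named: electronic energy, B3LYP-D3(BJ)/def2-SVP, the gas phase, with a barrier measured from the separated molecules. The geometry's own level shows a 12.8 kcal/mol barrier at B3LYP-D3(BJ)/def2-SVP in the gas phase, in electronic energy, above the separated molecules. The same functional and basis set, with the dispersion term left out, yield a 22.0 kcal/mol barrier at B3LYP/def2-SVP//B3LYP-D3(BJ)/def2-SVP in the gas phase, in electronic energy, above the separated molecules. With the dispersion term in place and the other basis set, the single point carries a 15.7 kcal/mol barrier at B3LYP-D3(BJ)/def2-TZVP//B3LYP-D3(BJ)/def2-SVP in the gas phase, in electronic energy, above the separated molecules. A different functional on that basis set returns an 18.7 kcal/mol barrier at M06-2X/def2-TZVP//B3LYP-D3(BJ)/def2-SVP in the gas phase, in electronic energy, above the separated molecules.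

Now the two ends of the path, the relaxed molecules on each side. The geometry's own level assigns the step a -51.9 kcal/mol reaction energy at B3LYP-D3(BJ)/def2-SVP in the gas phase, in electronic energy, between the separate, relaxed molecules of the two sides. With the dispersion term left out, the same structures carry a -43.4 kcal/mol reaction energy at B3LYP/def2-SVP//B3LYP-D3(BJ)/def2-SVP in the gas phase, in electronic energy, between the separate, relaxed molecules of the two sides. The other basis set, dispersion term included, brings a -45.9 kcal/mol reaction energy at B3LYP-D3(BJ)/def2-TZVP//B3LYP-D3(BJ)/def2-SVP in the gas phase, in electronic energy, between the separate, relaxed molecules of the two sides. The different functional on that basis set comes to a -50.0 kcal/mol reaction energy at M06-2X/def2-TZVP//B3LYP-D3(BJ)/def2-SVP in the gas phase, in electronic energy, between the separate, relaxed molecules of the two sides.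

How large is the gap between each barrier and the one at the geometry's own level? Take the levels in the same order. Begin with the dispersion term: at B3LYP-D3(BJ)/def2-SVP, in electronic energy, the D3(BJ) dispersion term lowers the barrier, counted from the separated molecules, by 9.2 kcal/mol. Next comes the other basis set: set against B3LYP-D3(BJ)/def2-SVP, B3LYP-D3(BJ)/def2-TZVP//B3LYP-D3(BJ)/def2-SVP raises the barrier, counted from the separated molecules, by 2.9 kcal/mol; both barriers are in electronic energy in the gas phase. Then the different functional: set against B3LYP-D3(BJ)/def2-SVP, M06-2X/def2-TZVP//B3LYP-D3(BJ)/def2-SVP raises the barrier, counted from the separated molecules, by 5.9 kcal/mol; both barriers are in electronic energy in the gas phase.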